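`[CH:7]#[N+:5][S-:6].C1C[C:1](=[O:8])C1>>C1C[C:1]2(C1)[S:6][N:5]=[CH:7][O:8]2`

`FC(F)(F)[C:7]#[N+:5][S-:6].C1C[C:1](=[O:8])C1>>FC(F)(F)[C:7]1=[N:5][S:6][C:1]2(CCC2)[O:8]1`

One class holds both reactions shown: taken from left to right as drawn, either one is a 1,3-dipolar cycloaddition of a nitrile sulfide to a carbonyl group.

The two reactions differ at one spot: C7 carries a hydrogen atom in the hydrogen member and a trifluoromethyl group in the trifluoromethyl member. On the left-hand side of each stand two separate molecules. One is a nitrile sulfide, a chain of C7, N5 and S6 with a positive formal charge on N5 and a negative one on S6. The other is cyclobutanone, a four-membered carbon ring whose C1 carries O8 as a carbonyl group. On the right-hand side stands one neutral molecule with a five-membered ring of C1, S6, N5, C7 and O8, and C1 belongs to this ring and to the four-membered ring. In both members, the right-hand side has two bonds that the left-hand side lacks: C7-O8 and S6-C1. Gone are one of the three bonds between C7 and N5, now joined by a double bond, and one of the two bonds between O8 and C1, so that O8-C1 drops to a single bond. The changed group sits directly on C7, an atom whose bonds change, on both sides: at the end of the chain on the left, and on the right on the ring carbon between N5 and O8.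

Either member's reaction energy is a difference between the separate, relaxed molecules of the two sides: right-hand side less left-hand side; structures are not part of the comparison: reactants and products are the gas-phase ones in both media; a difference of 1.0 kcal/mol or less is too close to call; above that, the lower reaction energy is the more negative or less positive one; the reaction energies compared are electronic ones, from the single level B3LYP-D3(BJ)/def2-SVP.

In the gas phase the hydrogen member shows a reaction energy of -32.6 kcal/mol, the trifluoromethyl member one of -36.2 kcal/mol, so that the trifluoromethyl member lies 3.6 kcal/mol lower.

Taken in a conductor-like polarizable continuum model of acetonitrile, the reaction energy is -27.8 kcal/mol in the hydrogen member's case and -34.1 kcal/mol in the trifluoromethyl member's; the two differ by 6.3 kcal/mol, with the trifluoromethyl member the lower.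

The difference, the trifluoromethyl member's reaction energy less the hydrogen member's, is what a formal exchange would cost or give: the trifluoromethyl member's reaction forwards together with the hydrogen member's backwards.

The shifts from the gas phase to the conductor-like model of acetonitrile are +4.8 kcal/mol (the hydrogen member) and +2.1 kcal/mol (the trifluoromethyl member); that takes the difference from -3.6 kcal/mol to -6.3 kcal/mol: a change of 2.7 kcal/mol.

From 36 reactions of this class 38 pairs were formed and counted: a reaction energy shifts by 4.8 kcal/mol in the median, a difference by 1.6 kcal/mol (sizes only); eight in ten differences change by 2.8 kcal/mol at most; for the 31 pairs that can be ranked in the gas phase, the ranking in the conductor-like model of acetonitrile is the same in 29, reversed in 1 and too close to call in 1; that count includes this pair.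

In the case of one more pair from this class, no correction is applied: the difference in the gas phase is taken over in the conductor-like model of acetonitrile, and eight times out of ten that misses by 2.8 kcal/mol or less; of the 31 ranked pairs the ranking survives in 29; one reaction energy alone shifts by 4.8 kcal/mol in the median, at least double the 1.6 kcal/mol of a difference; whether the continuum model is right in itself, these counts do not say.

Carried over unchanged, this pair's difference would be off by 2.7 kcal/mol, within the 2.8 kcal/mol allowed; in the gas phase as in the conductor-like model of acetonitrile, the lower reaction energy belongs to the trifluoromethyl member.

How often such an estimate holds was counted on some computed cases of the class; for further cases it may hold less often.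

With the geometries unchanged, a better level, ωB97M-V/def2-TZVP, gives gas-phase reaction energies of -39.4 kcal/mol for the hydrogen member and -45.4 kcal/mol for the trifluoromethyl member.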